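Start from the groups on the reacting atoms in `FC(F)(F)[C:2]#[CH:3].c1ccc2c(c1)O[BH:8]O2>>FC(F)(F)/[CH:2]=[CH:3]/[B:8]1Oc2ccccc2O1`. C2 of the alkyne carries the trifluoromethyl group, and C3, at the end of the triple bond, carries a hydrogen atom of its own. B8 stands in a five-membered ring between two oxygen atoms, that ring is fused to a benzene ring, and H8 is the one atom on boron outside the ring.

What must change on the way to the right-hand side? Two bonds form, C3-B8 and C2-H8, and one breaks, B8-H8. C2 and C3 are joined by a triple bond on the left and by a double bond on the right, with boron on C3 and the former H8 on C2. As drawn, from left to right, this step is a hydroboration of an alkyne by a free monomeric borane, boron and hydrogen adding to one side over four centres.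

Where was the geometry found? The saddle point and the minima on both sides were optimised at B3LYP-D3(BJ)/def2-SVP in gas phase, and every other level here is a single point on those geometries. Two questions stand open. How high is the barrier at the geometry's own level, and how far does the number differ from one level to the next?

Energies need a convention. Unless something else is named, barriers are counted from the separated molecules and given in electronic energy, in the gas phase, at B3LYP-D3(BJ)/def2-SVP. For this saddle point the calculation has a 31.5 kcal/mol barrier at B3LYP-D3(BJ)/def2-SVP in the gas phase, in electronic energy, above the separated molecules. Between the two sides of the equation stands a -61.0 kcal/mol reaction energy at B3LYP-D3(BJ)/def2-SVP in the gas phase, in electronic energy, between the separate, relaxed molecules of the two sides.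

Next comes a single point on the same structures. It yields a 34.2 kcal/mol barrier at B3LYP-D3(BJ)/6-31G(d)//B3LYP-D3(BJ)/def2-SVP in the gas phase, in electronic energy, above the separated molecules. Beside that barrier stands a -60.6 kcal/mol reaction energy at B3LYP-D3(BJ)/6-31G(d)//B3LYP-D3(BJ)/def2-SVP in the gas phase, in electronic energy, between the separate, relaxed molecules of the two sides. Set against B3LYP-D3(BJ)/def2-SVP, B3LYP-D3(BJ)/6-31G(d)//B3LYP-D3(BJ)/def2-SVP raises the barrier, counted from the separated molecules, by 2.7 kcal/mol; both barriers are in electronic energy in the gas phase.

What of another basis set? The saddle point there has a 37.1 kcal/mol barrier at B3LYP-D3(BJ)/def2-TZVP//B3LYP-D3(BJ)/def2-SVP in the gas phase, in electronic energy, above the separated molecules. The two sides of the step are separated by a -56.7 kcal/mol reaction energy at B3LYP-D3(BJ)/def2-TZVP//B3LYP-D3(BJ)/def2-SVP in the gas phase, in electronic energy, between the separate, relaxed molecules of the two sides. Set against B3LYP-D3(BJ)/def2-SVP, B3LYP-D3(BJ)/def2-TZVP//B3LYP-D3(BJ)/def2-SVP raises the barrier, counted from the separated molecules, by 5.6 kcal/mol; both barriers are in electronic energy in the gas phase.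

Two levels with a second functional remain. The calculation at M06-2X/6-31G(d) comes to a 33.2 kcal/mol barrier at M06-2X/6-31G(d)//B3LYP-D3(BJ)/def2-SVP in the gas phase, in electronic energy, above the separated molecules. For the step as a whole it has a -58.9 kcal/mol reaction energy at M06-2X/6-31G(d)//B3LYP-D3(BJ)/def2-SVP in the gas phase, in electronic energy, between the separate, relaxed molecules of the two sides. Set against B3LYP-D3(BJ)/def2-SVP, M06-2X/6-31G(d)//B3LYP-D3(BJ)/def2-SVP raises the barrier, counted from the separated molecules, by 1.7 kcal/mol; both barriers are in electronic energy in the gas phase.

One single point on these structures remains. Here the saddle point stands at a 34.7 kcal/mol barrier at M06-2X/6-311+G(d,p)//B3LYP-D3(BJ)/def2-SVP in the gas phase, in electronic energy, above the separated molecules. The two ends of the step show a -57.4 kcal/mol reaction energy at M06-2X/6-311+G(d,p)//B3LYP-D3(BJ)/def2-SVP in the gas phase, in electronic energy, between the separate, relaxed molecules of the two sides. Set against B3LYP-D3(BJ)/def2-SVP, M06-2X/6-311+G(d,p)//B3LYP-D3(BJ)/def2-SVP raises the barrier, counted from the separated molecules, by 3.2 kcal/mol; both barriers are in electronic energy in the gas phase.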